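We begin at the reactant end of the path, with both partners intact and every bond as drawn: `[CH3:6][OH:5].c1coc(C[CH:7]=[O:4])c1>>[CH2:6]=[O:5].c1coc(C[CH2:7][OH:4])c1`. The step drawn here, read from left to right, is an uncatalysed transfer of two hydrogens from an alcohol to a carbonyl group.

Let us read the left side slowly. The alcohol `[CH3:6][OH:5]` has one carbon, C6, bonded to O5, and O5 carries H5. H6 is one of the hydrogens on C6. The aldehyde `[O:4]=[CH:7]Cc1ccco1` has its carbonyl carbon C7 double-bonded to O4, and C7 also carries a hydrogen of its own and a methylene group. That methylene group leads to a five-membered ring with one oxygen in it. The ring stays the same on both sides of the arrow. On the right side stand formaldehyde `C=O` and the alcohol `OCCc1ccco1`.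

Now the bookkeeping on the board. Two bonds form, H6-C7 and H5-O4. Two bonds break, H6-C6 and O5-H5. C6-O5 rises to a double bond, and C7-O4 drops to a single bond. So H6 goes from carbon to carbon, H5 goes from oxygen to oxygen, and all of this is drawn as one step.

We need a common footing for the numbers. Here energies are given in electronic energy at B3LYP-D3(BJ)/def2-SVP in the gas phase, unless something else is named, and a barrier is counted from the complex of the two partners. In the same way, charges are IAO charges and bond orders are Wiberg bond orders in the IAO basis. The path has a single stage.

Four atoms carry the story: H6 and H5 in transit, C7 and O4 receiving them. We mark H6 and H5 on the board and look at their distances to C7 and O4: at 24% of the stretch of the path in which the bonds change the electronic energy at B3LYP-D3(BJ)/def2-SVP in the gas phase is 19.2 kcal/mol above the complex of the two partners, with H6-C7 at 1.69 Å (bond order 0.11), H5-O4 at 1.49 Å (0.15), H6-C6 at 1.12 Å (0.83), O5-H5 at 0.98 Å (0.72).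

Where does the transition state lie? The transition state lies at 47% of the stretch of the path in which the bonds change. How high is it? The climb to it comes out as a barrier in electronic energy above the complex of the two partners at B3LYP-D3(BJ)/def2-SVP in the gas phase that comes to 32.3 kcal/mol. Beside that value we write a barrier in electronic energy above the complex of the two partners at ωB97M-V/def2-TZVP//B3LYP-D3(BJ)/def2-SVP in the gas phase that comes to 36.5 kcal/mol.

How far have the four bonds come there? The four forming and breaking bonds have made 50% of their change in bond order at the transition state, on average: by that measure (under 40% early, over 60% late) it is central; where it lies on the way, in per cent of the stretch, is another measure. And where do H6 and H5 stand at that saddle point, between C6 and C7 and between O5 and O4? At 47% of the stretch of the path in which the bonds change the electronic energy at B3LYP-D3(BJ)/def2-SVP in the gas phase is 32.3 kcal/mol above the complex of the two partners, with H6-C7 at 1.34 Å (bond order 0.47), H5-O4 at 1.18 Å (0.45), H6-C6 at 1.34 Å (0.47), O5-H5 at 1.20 Å (0.43).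

We now turn to C6 and O5, the atoms that give up H6 and H5, and read their distances to those hydrogens: at 97% of that stretch the energy is 14.2 kcal/mol, with H6-C7 at 1.11 Å (bond order 0.88), H5-O4 at 0.98 Å (0.78), H6-C6 at 1.93 Å (0.06), O5-H5 at 1.70 Å (0.09). At 97% of that stretch the path is not yet at its end: the energy there lies 7.7 kcal/mol above the minimum at the product end of the path. Between the two ends the calculation finds a reaction energy in electronic energy between the minima at the two ends of the path at B3LYP-D3(BJ)/def2-SVP in the gas phase that comes to 6.5 kcal/mol.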